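`C[C:3](O)=[O:7].CN[CH2:8][OH:1]`

Notes to self on this step. At the saddle point the reacting atoms form a ring of six: C3, O7, H1, O1, C8 and H8. In `C[C:3](O)=[O:7]`, C3 carries the methyl group and a hydroxyl group and is double-bonded to O7. In `CN[CH2:8][OH:1]`, C8 carries the nitrogen, O1, H8 and a second hydrogen, and O1 carries H1. Two bonds form, C3-H8 and O7-H1. Two bonds break, H8-C8 and H1-O1. C8-O1 rises to a double bond and C3-O7 drops to a single bond. The products are `CNC=O` and `CC(O)O`.

The saddle point and the minima on both sides were optimised at B3LYP-D3(BJ)/def2-SVP in the gas phase. B3LYP/def2-SVP and ωB97M-V/def2-TZVP are single points on those geometries. So what is open? How high is this saddle point above the separated molecules? How far does that height differ from level to level? And what energy lies between the two sides of the reaction at each level?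

For everything below, energies are given in electronic energy at B3LYP-D3(BJ)/def2-SVP in the gas phase, unless something else is named, and a barrier is counted from the separated molecules. Starting with the dispersion term, at B3LYP-D3(BJ)/def2-SVP, in electronic energy, the D3(BJ) dispersion term lowers the barrier, counted from the separated molecules, by 4.7 kcal/mol. With functional and basis set both changed, going from B3LYP-D3(BJ)/def2-SVP to ωB97M-V/def2-TZVP//B3LYP-D3(BJ)/def2-SVP, in electronic energy in the gas phase, raises the barrier, counted from the separated molecules, by 9.9 kcal/mol.

Now the height of the saddle point itself, level by level. With the saddle point and the minima on both sides kept as optimised at B3LYP-D3(BJ)/def2-SVP, the barrier in electronic energy above the separated molecules in the gas phase comes to 23.7 kcal/mol at B3LYP-D3(BJ)/def2-SVP, 28.3 kcal/mol at B3LYP/def2-SVP and 33.6 kcal/mol at ωB97M-V/def2-TZVP.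

The two sides of the reaction get their own entry in these notes. From the optimised minima, the calculation gives a -1.5 kcal/mol reaction energy in electronic energy between the separate, relaxed molecules of the two sides at B3LYP-D3(BJ)/def2-SVP in the gas phase. The first single point yields a -1.5 kcal/mol reaction energy in electronic energy between the separate, relaxed molecules of the two sides at B3LYP/def2-SVP//B3LYP-D3(BJ)/def2-SVP in the gas phase. The second single point yields a -0.3 kcal/mol reaction energy in electronic energy between the separate, relaxed molecules of the two sides at ωB97M-V/def2-TZVP//B3LYP-D3(BJ)/def2-SVP in the gas phase.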